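`COc1ccc([C+]([CH:8]=[CH2:3])[CH:2]=[CH2:4])cc1>>COc1ccc(C2=[CH:2][CH2:4][CH2:3][CH+:8]2)cc1`

`c1cc([C+]([CH:8]=[CH2:3])[CH:2]=[CH2:4])co1>>c1cc(C2=[CH:2][CH2:4][CH2:3][CH+:8]2)co1`

One class holds both reactions shown: taken from left to right as drawn, either one is a 4 pi electrocyclic ring closure of a pentadienyl cation.

One group is swapped between the two reactions: the 4-methoxyphenyl member carries a 4-methoxyphenyl ring where the 3-furyl member carries a 3-furyl ring, attached through the furan carbon two bonds from the oxygen. The rest of the drawing is the same for both, so one account does. The left-hand side is an open-chain cation. Its formal positive charge stands on an unlabelled carbon that holds the group and two vinyl arms, with the double bonds C3-C8 and C2-C4 and with C3 and C4 as the methylene ends. The right-hand side is a five-membered ring of C2, C4, C3, C8 and the unlabelled carbon. The new bond is C3-C4, which forms between the two methylene ends. C3-C8 drops to a single bond, and C2-C4 drops to a single bond. On the right-hand side the unlabelled carbon is double-bonded to C2, and the formal positive charge stands on C8. On both sides the group sits on the unlabelled carbon, which is bonded to C2 and C8 and lies two bonds from C3 and from C4.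

Neither the kind of energy nor the level changes: each number is an electronic reaction energy at B3LYP-D3(BJ)/def2-SVP; right-hand side less left-hand side, taken between the reactant and the product, each at its lowest located minimum: that is either member's reaction energy; the four numbers rest on the structures optimised in the gas phase; two reaction energies within 1.0 kcal/mol of each other are too close to call; otherwise the more negative one is named as the lower.

For the reaction energy in the gas phase the calculation returns -2.8 kcal/mol for the 4-methoxyphenyl member and -7.4 kcal/mol for the 3-furyl member: a difference of 4.6 kcal/mol, and the 3-furyl member lies lower.

In a conductor-like polarizable continuum model of toluene, -6.6 kcal/mol is computed as the reaction energy of the 4-methoxyphenyl member, -10.3 kcal/mol as that of the 3-furyl member; the 3-furyl member's reaction energy is the lower of the two, by 3.7 kcal/mol.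

On paper, the 3-furyl member's reaction forwards and the 4-methoxyphenyl member's backwards add up to an exchange, whose energy is the 3-furyl member's reaction energy less the 4-methoxyphenyl member's.

The shifts from the gas phase to the conductor-like model of toluene are -3.8 kcal/mol (the 4-methoxyphenyl member) and -2.9 kcal/mol (the 3-furyl member); the difference between the two changes by 0.9 kcal/mol, from -4.6 kcal/mol to -3.7 kcal/mol.

In this class, where 46 pairs of 33 reactions are counted, by size, reaction energies shift by 2.6 kcal/mol in the median and differences change by 1.1 kcal/mol; eight in ten differences change by no more than 2.0 kcal/mol; a lower member is named in the gas phase in 44 pairs; in the conductor-like model of toluene that member stays lower in 43, gives way in none, and the call is too close in 1; the pairs counted for the class include this pair.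

For a pair of the class that was not counted, the difference in the conductor-like model of toluene can be put equal to the one in the gas phase, a rule that is off by 2.0 kcal/mol or less eight times out of ten; in 43 of the 44 ranked pairs the lower member stays the same; for a single reaction energy the median shift is 2.6 kcal/mol: at least twice a difference's 1.1 kcal/mol; agreement between the two settings is counted; the accuracy of the continuum model is a separate matter.

For this pair the rule is off by 0.9 kcal/mol, a miss within the 2.0 kcal/mol that covers eight pairs in ten; the 3-furyl member stays the lower member, in the gas phase and in the conductor-like model of toluene.

How often such an estimate holds was counted on some computed cases of the class; for further cases it may hold less often.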